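Which bonds have to be made and broken in `COC(=O)C[C:8][O:6]C.C[SiH3:1]>>COC(=O)C[C@H:8]([O:6]C)[SiH2:1]C`?

C8-Si1 and C8-H1 are the two bonds to make, and Si1-H1 is the one bond to break. The step drawn here, read from left to right, is an insertion of a singlet carbene into the Si-H bond of a hydrosilane. The carbene is `C[O:6][C:8]CC(=O)OC`, and C8 is its carbene carbon, drawn with two neighbours and no hydrogen. The methoxy oxygen O6 stands on C8, and a methylene carbon joins C8 to a methyl ester group. The hydrosilane is `C[SiH3:1]`, in which Si1 carries a methyl group and three hydrogens, H1 among them. Neither molecule bears a formal charge as drawn. The product, a single uncharged molecule, is `COC(=O)C[C@H:8]([O:6]C)[SiH2:1]C`. In it, C8 has gained Si1 and H1 as neighbours and has four neighbours in all, each of a different kind, and the drawing gives this stereocentre one definite configuration. H1 is bonded to Si1 on the reactant side and to C8 on the product side. Si1 has four neighbours on each side of the reaction: it gives up H1, takes C8 in its place, and carries two hydrogens in the product.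

Geometries, harmonic frequencies and energies are all computed at B3LYP-D3(BJ)/def2-SVP in the gas phase; both reaction energies are taken between the separate, relaxed molecules of the two sides, the reactant side's energy being taken off the product side's; the class is one in which two molecules become one. In electronic energy the reaction energy is -75.5 kcal/mol, with zero-point energy -70.6 kcal/mol: this step's correction comes to +4.9 kcal/mol. Every vibration keeps some energy even at absolute zero, its zero-point energy, and the correction is the change of that energy; where two molecules join, part of their translation and rotation turns into new vibrations, which add to the product side's zero-point energy. Over all 30,156 computed steps in which two molecules become one, whatever their class, none larger than 28 non-hydrogen atoms, the median correction is +4.5 kcal/mol, four in five from +3.4 kcal/mol to +5.6 kcal/mol; where no class is known, the rule by the count of molecules serves: add 4.5 kcal/mol to the electronic reaction energy and keep a margin of 1.1 kcal/mol. That count is mostly of cycloadditions, though, and a whole class of any kind can lie outside its margin. The 41 steps counted for this class have their median correction at +5.0 kcal/mol, and four in five of the corrections lie between +4.6 kcal/mol and +5.6 kcal/mol; this step lies inside that range. For a further step of the class: add 5.0 kcal/mol to its electronic reaction energy to obtain the one with zero-point energy; margin 0.6 kcal/mol (how far that range reaches from its median: at least four in five of the counted steps stay within that margin); it is the correction's spread that the margin measures: how accurate the reaction energy is at this level is another matter. Here the rule by the count of molecules yields -71.0 kcal/mol and the calculation -70.6 kcal/mol: a gap of 0.4 kcal/mol, inside that rule's margin of 1.1 kcal/mol. The class's rule, worked likewise: -75.5 kcal/mol plus 5.0 kcal/mol gives -70.5 kcal/mol, and that lies 0.1 kcal/mol from the computed -70.6 kcal/mol, inside the class's margin of 0.6 kcal/mol; here the class's rule comes nearer.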